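Let me look at the step. `CCS[C@H]1C[C@@:4]2(C)[N:9]=[CH:8][C@@H:3]1[N:7]=[N:6]2>>CCS[C@H]1C[C:4](C)=[N:9][CH:8]=[CH:3]1.[N:7]#[N:6]`. C4 carries a methyl group and a ring methylene. C3 carries one hydrogen, and its other carbon neighbour bears the ethylthio group. C8 carries one hydrogen and a double bond to N9. N6 and N7 are joined by a double bond and bridge C4 and C3.

As drawn, from left to right, this step is a retro-Diels-Alder loss of dinitrogen from the bicyclic adduct of an azine and an alkene.

I read the changes off the drawing. C4-N6 breaks and N7-C3 breaks. C4-N9 rises to a double bond, C3-C8 rises to a double bond, and C8-N9 drops to a single bond. N6-N7 becomes a triple bond.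

How high is the saddle point on this path? And which number do I call the barrier, when one saddle point can be quoted in several ways? I fix my convention now. Barriers are counted from the reactant at its lowest located minimum; unless something else is named they are given in electronic energy, in the gas phase, at ωB97M-V/def2-TZVP//B3LYP-D3(BJ)/def2-SVP. This step has a barrier in electronic energy above the reactant at its lowest located minimum at ωB97M-V/def2-TZVP//B3LYP-D3(BJ)/def2-SVP in the gas phase that comes to 10.5 kcal/mol.

Now I add zero-point energy. The step shows a barrier in electronic energy with zero-point energy above the reactant at its lowest located minimum at ωB97M-V/def2-TZVP//B3LYP-D3(BJ)/def2-SVP in the gas phase that comes to 8.9 kcal/mol. Going from electronic energy to electronic energy with zero-point energy at B3LYP-D3(BJ)/def2-SVP in the gas phase lowers the barrier, counted from the reactant at its lowest located minimum, by 1.6 kcal/mol.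

Next I write down a barrier in enthalpy above the reactant at its lowest located minimum at ωB97M-V/def2-TZVP//B3LYP-D3(BJ)/def2-SVP in the gas phase that comes to 9.1 kcal/mol. Going from electronic energy to enthalpy at B3LYP-D3(BJ)/def2-SVP in the gas phase lowers the barrier, counted from the reactant at its lowest located minimum, by 1.5 kcal/mol.

Free energy is my next stop, with every vibration harmonic. I note a barrier in free energy (harmonic, 1 atm) above the reactant at its lowest located minimum at ωB97M-V/def2-TZVP//B3LYP-D3(BJ)/def2-SVP in the gas phase that comes to 9.3 kcal/mol. Going from electronic energy to free energy (harmonic, 1 atm) at B3LYP-D3(BJ)/def2-SVP in the gas phase lowers the barrier, counted from the reactant at its lowest located minimum, by 1.3 kcal/mol.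

Then the low modes. The treatment after Grimme gives each vibration an entropy between that of a harmonic oscillator and that of a free rotor, closer to the rotor the softer the vibration, and it leaves zero-point energy and enthalpy harmonic. I record a barrier in free energy (low modes after Grimme, 1 atm) above the reactant at its lowest located minimum at ωB97M-V/def2-TZVP//B3LYP-D3(BJ)/def2-SVP in the gas phase that comes to 8.9 kcal/mol. Going from electronic energy to free energy (low modes after Grimme, 1 atm) at B3LYP-D3(BJ)/def2-SVP in the gas phase lowers the barrier, counted from the reactant at its lowest located minimum, by 1.6 kcal/mol.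

Now the standard state, for both treatments of the vibrations. The harmonic one stands at a barrier in free energy (harmonic, 1 M) above the reactant at its lowest located minimum at ωB97M-V/def2-TZVP//B3LYP-D3(BJ)/def2-SVP in the gas phase that comes to 9.3 kcal/mol. The other stands at a barrier in free energy (low modes after Grimme, 1 M) above the reactant at its lowest located minimum at ωB97M-V/def2-TZVP//B3LYP-D3(BJ)/def2-SVP in the gas phase that comes to 8.9 kcal/mol.

I turn to other levels on the same geometries. Keeping the structures of the saddle point and of the minima on both sides as B3LYP-D3(BJ)/def2-SVP gave them, the barrier in electronic energy above the reactant at its lowest located minimum in the gas phase is 6.7 kcal/mol at B3LYP-D3(BJ)/def2-SVP, 8.8 kcal/mol at M06-2X/6-311+G(d,p), 8.9 kcal/mol at M06-2X/def2-TZVP, 11.2 kcal/mol at ωB97X-D/def2-SVP and 10.5 kcal/mol at ωB97M-V/def2-TZVP. I take each shift in turn. In electronic energy in the gas phase, the change from B3LYP-D3(BJ)/def2-SVP to M06-2X/6-311+G(d,p)//B3LYP-D3(BJ)/def2-SVP raises the barrier, counted from the reactant at its lowest located minimum, by 2.1 kcal/mol. Next, in electronic energy in the gas phase, the change from B3LYP-D3(BJ)/def2-SVP to M06-2X/def2-TZVP//B3LYP-D3(BJ)/def2-SVP raises the barrier, counted from the reactant at its lowest located minimum, by 2.2 kcal/mol. Then, in electronic energy in the gas phase, the change from B3LYP-D3(BJ)/def2-SVP to ωB97X-D/def2-SVP//B3LYP-D3(BJ)/def2-SVP raises the barrier, counted from the reactant at its lowest located minimum, by 4.5 kcal/mol.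

Where does the step lead? It ends at `CCS[C@@H]1C=CN=C(C)C1` and `N#N`. The calculation finds a reaction energy of -37.5 kcal/mol in electronic energy between the minima at the two ends of the path at B3LYP-D3(BJ)/def2-SVP in the gas phase. Beside it I place a reaction energy of -38.6 kcal/mol in electronic energy between the minima at the two ends of the path at ωB97M-V/def2-TZVP//B3LYP-D3(BJ)/def2-SVP in the gas phase.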